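On seeing `O=C1N([C@H]2[C@H]([OH:4])C(CF)(CF)Oc3ccc(cc32)C#N)CCC1.CN(C)c1cc[n+:6](cc1)[C:2](=O)C.CC(C)C([O-:9])=O>>C[C:2](=O)[O:4][C@@H]1C(CF)(CF)Oc2ccc(cc2[C@H]1N1C(CCC1)=O)C#N.CC(C)C([OH:9])=O.N(c1cc[n:6]cc1)(C)C`, the forecaster reasoned that O4 would attack C2 and that O9 would pull off H4.

What happens here is an acyl transfer from an acyl pyridinium ion to an alcohol, with a carboxylate taking the proton.

O4-C2 and H4-O9 form, and C2-N6 and O4-H4 break. The forecaster was shown the drawings, the changing bonds, the method and the questions, but no number.

How high should the barrier be? The forecaster expected the reactants to be a tightly bound ion pair in the gas phase. That electrostatic hold should be largely lost, since charge would be neutralised only late in the step. The forecaster reasoned that the minimum would therefore lie fairly low. Against this, the acetyl dimethylaminopyridinium should be a very strong acylating agent. The carboxylate should also be a strong base in the gas phase. The forecaster judged that the fluorines would slightly lower the nucleophilicity of O4 and would make its proton more acidic. The lactam carbonyl might deepen the minimum a little through extra contact with the cation. The forecaster concluded with a single figure for the barrier.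

How long should the changing bonds be at the saddle point? The forecaster pictured O4-C2 as well formed but long there, near a tetrahedral-like carbon with an incipient alkoxide. Attack should need alkoxide character on O4, and the carboxylate should be strongly basic in the gas phase. The forecaster expected the proton to shift substantially toward O9. O4-H4 should be clearly stretched, with H4 roughly shared but closer to O4.

A neural network potential named OrbMol v2 yielded both energies and geometries. The potential mimics ωB97M-V/def2-TZVPD. A small network taught on like steps at the potential's target DFT level adjusted the electronic energies and left the geometries unchanged. Numbers mean gas-phase electronic energy, measured from the minimum on the reactant side; at the start of the path the molecules form a single complex.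

How do the two sides compare in energy? The optimised structures differ by an energy change of -9.0 kcal/mol between the two end minima, with the products still together as one complex.

How large is the barrier? The calculation finds a barrier of 7.0 kcal/mol. The blind forecast of 14.0 kcal/mol for the barrier was 7.0 kcal/mol too high. A single arrangement and conformer of the partners was followed, and a lower one may exist.

What of the leaving group? Bond orders are Wiberg values, computed with GFN2-xTB. For the acetyl carbon and N6, the computed structures show C2-N6 of length 1.47 Å at the reactant end and C2-N6 at 1.52 Å in the transition structure. The same bond carries a bond order of 0.84 for C2-N6.

What of the new bond to the acetyl carbon? The saddle point holds a bond order of 0.28 for O4-C2. The product shows O4-C2 at 1.38 Å at the path's product end, and the optimised saddle point has an O4-C2 separation of 2.01 Å in the transition state. The guess of 1.75 Å for O4-C2 came out 0.26 Å too short.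

Where does the proton stand? Its two bonds carry a bond order of 0.56 for H4-O9 and a bond order of 0.26 for O4-H4. On the side of O9 there is H4-O9 at 1.11 Å in the transition state, set beside H4-O9 of length 0.98 Å in the path's last minimum. On the side of O4 there is O4-H4 at 1.02 Å at the reactant end, set beside O4-H4 at 1.32 Å in the transition structure. The forecast of 1.20 Å for O4-H4 turned out 0.12 Å too short. The guess that H4 would sit closer to O4 did not hold, since at the saddle point it is closer to O9. Electronic energies hold no zero-point energy, and a hydrogen moves in this step. At the end of this path the pyridine has left the carbon; a shallow tetrahedral adduct on the way is not ruled out at the reference level.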